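`O=[N:4][CH2:5]N[C:1](O)=[O:9]`

Let us start with the ring of four atoms in which everything happens: C1, O9, N4 and C5. On the board we have the reactant `O=[N:4][CH2:5]N[C:1](O)=[O:9]` and the product `O=[N:4][O:9][C:1]1(O)N[CH2:5]1`. In the reactant, C5 is a methylene carbon that carries the nitroso nitrogen N4 on one side and the amine nitrogen on the other. That amine nitrogen is bonded to C1, the carbon of the carbamic acid group, and C1 carries a hydroxyl group and the doubly bonded O9.

Now we read off what has to happen. C5-N4 breaks. C5-C1 forms, and with the amine nitrogen that already joins these two carbons, a three-membered ring closes in the product. N4-O9 forms, so the nitroso group ends up on oxygen. C1-O9 drops to a single bond. The nitroso unit is handed across from carbon to oxygen, and the carbon it leaves takes hold of C1.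

What do we want to know? Where along the path does the transition state lie? How high is it? How do the three bonds stand at the top, and does the path run through in one go or pause somewhere?

Two conventions go up in the corner of the board, so that we read every figure the same way. For bonds, the charges are IAO charges and the bond orders are of Wiberg's kind, in the IAO basis. For energies, unless something else is named, an energy here is an electronic energy at B3LYP-D3(BJ)/def2-SVP in the gas phase, and a barrier is counted from the minimum at the reactant end of the path.

We begin with the overall form of the path: the path runs in one stage. That leaves a single saddle point to locate, and the transition state comes at 61% of the stretch of the path in which the bonds change.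

At that point we look at the four-membered ring itself: the distance across from C5 to C1, the gap between N4 and O9, and what remains between C5 and N4. The optimised saddle point answers all three, for 61% into the stretch of the path in which the bonds change, the electronic energy at B3LYP-D3(BJ)/def2-SVP in the gas phase stands at 73.9 kcal/mol above the minimum at the reactant end of the path; C5-C1 is 1.72 Å long (bond order 0.57), N4-O9 is 1.90 Å long (0.43), C5-N4 is 2.42 Å long (0.25).

How do the departing bond and the new bond at nitrogen compare there? According to the computed bond orders, C5-N4 is further along than N4-O9 at the transition state. And as for the character of the saddle point as a whole, judged by how far the bond changes have come, the transition state is central.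

The height is what we asked about next. The path's own top amounts to a 73.9 kcal/mol barrier in electronic energy above the minimum at the reactant end of the path at B3LYP-D3(BJ)/def2-SVP in the gas phase. On the same geometries, the second treatment yields a 79.9 kcal/mol barrier in electronic energy above the minimum at the reactant end of the path at ωB97M-V/def2-TZVP//B3LYP-D3(BJ)/def2-SVP in the gas phase.

What remains is the far side. We follow the same three distances to the end of the stretch and ask whether the small ring has closed, whether the nitroso group is seated on O9, and where the energy stands once the bonds have finished changing. At the product end, 100% into the stretch of the path in which the bonds change, the electronic energy at B3LYP-D3(BJ)/def2-SVP in the gas phase stands at 62.2 kcal/mol above the minimum at the reactant end of the path; C5-C1 is 1.49 Å long (bond order 0.93), N4-O9 is 1.51 Å long (0.90), C5-N4 is 2.69 Å long (0.01).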